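Which bonds have to be made and broken in `COC[C:6]#[C:8][C:7](C)(C)[O:9][S:2]C>>COC[C:6](=[C:8]=[C:7](C)C)[S@:2](C)=[O:9]`? You have to make C6-S2, and you have to break C7-O9. As drawn, from left to right, this step is a [2,3]-sigmatropic rearrangement of a propargylic sulfenate to an allenyl sulfoxide.

Take the left side and ask what each reacting atom carries. C6 and C8 are the two ends of a triple bond. C6 bears a methoxymethyl group, and C8 is joined to C7. C7 carries two methyl groups and O9, and O9 is bonded to S2, a sulfur with one methyl group. What is new on the right? S2 has gained C6 as a partner, O9-S2 rises to a double bond, and S2 is drawn as a stereocentre. C8-C7 rises to a double bond, and you find C6-C8, a triple bond on the left, drawn as a double bond. C8 is the central carbon of an allene, with C6 and C7 as its ends. And at the saddle point? C6, C8, C7, O9 and S2 form a ring of five atoms there.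

Barriers from the reactant at its lowest located minimum, in electronic energy, in the gas phase, on geometries optimised at B3LYP-D3(BJ)/def2-SVP. This step's barrier reads 21.3 kcal/mol at M06-2X/def2-TZVP and 19.5 kcal/mol at ωB97M-V/def2-TZVP, a move by -1.8 kcal/mol. The median move among 138 steps of its class computed alike is -1.9 kcal/mol; the middle eight tenths reach from -2.5 kcal/mol to -1.2 kcal/mol: this step lies inside that span. In eight of ten or more of these steps the class's median, added to the barrier at M06-2X/def2-TZVP, gave the barrier at ωB97M-V/def2-TZVP to within 0.7 kcal/mol: on a next step of the class computed alike allow for that much. Left as it stands, this step's 21.3 kcal/mol at M06-2X/def2-TZVP lies 1.8 kcal/mol from its barrier at ωB97M-V/def2-TZVP; the sum with the median is 19.4 kcal/mol, 0.1 kcal/mol the distance left: within the allowance. This step is itself among the 138 steps counted.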